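What stands on the reacting atoms, before any energy is asked for? In `N#C[c:6]1[cH:3][cH:2]o[cH:8]1` the five-membered ring holds one oxygen, and the two carbons next to that oxygen are C2 and C8. C6 bears a cyano group and is joined to C8; C3 bears only hydrogen and is joined to C2. In `N#C[CH:5]=[CH2:7]` the carbon C5 bears the other cyano group, and C7 is a methylene end.

Which bonds must change to reach `N#C[C:6]1=[CH:3][C@@H:2]2O[C@H:8]1[C@@H:5](C#N)[CH2:7]2`? C2-C7 forms and C8-C5 forms. C2-C3 drops to a single bond, C6-C8 drops to a single bond, and C7-C5 drops to a single bond. C3-C6 rises to a double bond. The oxygen stays bonded to C2 and C8 and becomes a bridge in the product. At the saddle point the reacting atoms form a ring of six atoms, and its shape is exo. The cyano-bearing C5 ends up joined to C8, the neighbour of the cyano-bearing C6.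

The geometries of the saddle point and of the minima on both sides were optimised at B3LYP-D3(BJ)/def2-SVP in the gas phase; every other level is a single point on those geometries. A convention must be fixed before a number is quoted: energies are given in electronic energy at B3LYP-D3(BJ)/def2-SVP in the gas phase, unless something else is named, and a barrier is counted from the separated molecules.

How high is the barrier at each of the three levels? According to the calculation, the barrier in electronic energy above the separated molecules in the gas phase, always with the saddle point and the minima on both sides as optimised at B3LYP-D3(BJ)/def2-SVP, comes to 17.8 kcal/mol at B3LYP-D3(BJ)/def2-SVP, 21.0 kcal/mol at B3LYP-D3(BJ)/def2-TZVP and 21.0 kcal/mol at ωB97M-V/def2-TZVP.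

What does the step release or cost? At the geometry's own level the calculation finds a reaction energy in electronic energy between the separate, relaxed molecules of the two sides at B3LYP-D3(BJ)/def2-SVP in the gas phase that comes to -8.9 kcal/mol. With the second level comes a reaction energy in electronic energy between the separate, relaxed molecules of the two sides at B3LYP-D3(BJ)/def2-TZVP//B3LYP-D3(BJ)/def2-SVP in the gas phase that comes to -5.1 kcal/mol. The third level yields a reaction energy in electronic energy between the separate, relaxed molecules of the two sides at ωB97M-V/def2-TZVP//B3LYP-D3(BJ)/def2-SVP in the gas phase that comes to -13.4 kcal/mol.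

By how much does each barrier differ from that of the geometry's own level? For the second level, in electronic energy in the gas phase, the change from B3LYP-D3(BJ)/def2-SVP to B3LYP-D3(BJ)/def2-TZVP//B3LYP-D3(BJ)/def2-SVP raises the barrier, counted from the separated molecules, by 3.2 kcal/mol. For the third, in electronic energy in the gas phase, the change from B3LYP-D3(BJ)/def2-SVP to ωB97M-V/def2-TZVP//B3LYP-D3(BJ)/def2-SVP raises the barrier, counted from the separated molecules, by 3.2 kcal/mol.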